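Let us start at the reactant end of the path, with two molecules and every bond as drawn: `CCC[N-:5]/[N+:8](C)=[N:1]/C.C[CH:3]=[CH2:6]>>CCC[N:5]1[N:8](C)[N:1](C)[C@H:3](C)[CH2:6]1`. The step drawn here, read from left to right, is a 1,3-dipolar cycloaddition of an azimine to an alkene.

Take the azimine apart with me. You have a chain of three nitrogens, N5, N8 and N1. N5 carries the propyl group and the formal negative charge. N8, in the middle, carries a methyl group and the formal positive charge. N1 carries the other methyl group and is joined to N8 by a double bond. Now look at the alkene, propene: C3 holds a methyl group, C6 is the methylene end, and a double bond joins the two.

Read across the arrow with me. Two bonds form, N1-C3 and N5-C6. Each end of the nitrogen chain is tied to one end of the alkene, so a ring of five atoms closes: N5, N8, N1, C3 and C6. C3-C6 drops to a single bond, and so does N1-N8. In the product, N5 keeps its propyl group, N8 and N1 keep their methyl groups, C3 keeps its methyl group, and C6 is a ring methylene. The formal charges on N5 and N8 are gone from the drawing.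

The drawing ends there, and the calculation takes over. The level is B3LYP-D3(BJ)/def2-SVP in the gas phase, the energies are given in electronic energy and a barrier is counted from the complex of the two partners, unless something else is named. Bond orders are Wiberg bond orders in the IAO basis.

Keep your eye on two pairs of atoms, N1 with C3 and N5 with C6. 3% of the way along the stretch of the path in which the bonds change, the electronic energy at B3LYP-D3(BJ)/def2-SVP in the gas phase lies 7.4 kcal/mol above the complex of the two partners; N1-C3 measures 2.64 Å (bond order 0.06), N5-C6 measures 2.66 Å (0.06).

Where does the transition state lie? The transition state comes at 51% of the stretch of the path in which the bonds change. How high is it? The calculation arrives at a barrier of 18.7 kcal/mol at B3LYP-D3(BJ)/def2-SVP in the gas phase, in electronic energy, above the complex of the two partners. Right beside it stands a barrier of 21.6 kcal/mol at ωB97M-V/def2-TZVP//B3LYP-D3(BJ)/def2-SVP in the gas phase, in electronic energy, above the complex of the two partners.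

How far have the two forming bonds come at that point? At the transition state the two forming bonds stand, on average, at 40% of their change in bond order; under 40% counts as early and over 60% as late, so it is central; the per cent of the stretch measures something else, the place on the way. And how do N5-C6 and N1-C3 compare there? At the transition state, N5-C6 and N1-C3 are about equally far along. Over the whole stretch, do they change one after the other? Along the path N5-C6 and N1-C3 change together. The path runs in one stage.

Now go over the top and look at N1-C3 and N5-C6 once more. 98% of the way along the stretch of the path in which the bonds change, the electronic energy at B3LYP-D3(BJ)/def2-SVP in the gas phase lies 14.9 kcal/mol below the complex of the two partners; N1-C3 measures 1.59 Å (bond order 0.92), N5-C6 measures 1.59 Å (0.93). From the point at 98% of that stretch the energy has 10.2 kcal/mol yet to fall to the minimum at the product end of the path. The step has a reaction energy of -25.1 kcal/mol at B3LYP-D3(BJ)/def2-SVP in the gas phase, in electronic energy, between the minima at the two ends of the path.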